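In `[CH:3]#[N+:9][S-:6].C[C:7](c1cccnc1)=[CH2:5]>>C[C@:7]1(c2cccnc2)[CH:3]=[N:9][S:6][CH2:5]1`, what sits on the reacting atoms? C3 of `[CH:3]#[N+:9][S-:6]` carries one hydrogen and a triple bond to N9, and N9 links it to S6. N9 bears the formal positive charge and S6 the formal negative one. C7 of `[CH2:5]=[C:7](C)c1cccnc1` carries a methyl group and a pyridine ring, and its double bond runs to C5, a methylene end. The drawing demands two new bonds, C3-C7 and S6-C5. C7-C5 drops to a single bond, and C3-N9 drops to a double bond. The product holds a five-membered ring. As drawn, from left to right, this step is a 1,3-dipolar cycloaddition of a nitrile sulfide to an alkene.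

What could one say about the climb from this alone? The forecaster reasoned that the pyridine ring on C7 would ease it. The quaternary centre forming at C7 should partly offset that. The forecaster judged that the dipole should distort easily. The soft sulfur end should also bond readily. And the energy of the whole step? The forecaster argued that two new sigma bonds would replace two pi bonds. That exchange should release energy, while the weaker carbon-sulfur bond and the lost conjugation should reduce the gain.

Before any number can be trusted, its terms have to be fixed. Energies are given in electronic energy at ωB97M-V/def2-TZVP//B3LYP-D3(BJ)/def2-SVP in the gas phase, unless something else is named, and a barrier is counted from the separated molecules.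

How high is the saddle point, then? The calculation finds a barrier of 8.8 kcal/mol in electronic energy above the separated molecules at ωB97M-V/def2-TZVP//B3LYP-D3(BJ)/def2-SVP in the gas phase. The blind forecast of 13.0 kcal/mol for the barrier in electronic energy above the separated molecules at ωB97M-V/def2-TZVP//B3LYP-D3(BJ)/def2-SVP in the gas phase came out 4.2 kcal/mol too high.

Is that bare figure the height a molecule has to climb? Vibrations enter next, and the climb stands at a barrier of 10.1 kcal/mol in electronic energy with zero-point energy above the separated molecules at ωB97M-V/def2-TZVP//B3LYP-D3(BJ)/def2-SVP in the gas phase. The thermal terms bring a barrier of 9.2 kcal/mol in enthalpy above the separated molecules at ωB97M-V/def2-TZVP//B3LYP-D3(BJ)/def2-SVP in the gas phase. The next kind of energy gives a barrier of 21.5 kcal/mol in free energy (harmonic, 1 atm) above the separated molecules at ωB97M-V/def2-TZVP//B3LYP-D3(BJ)/def2-SVP in the gas phase. A different handling of the low modes yields a barrier of 21.8 kcal/mol in free energy (low modes after Grimme, 1 atm) above the separated molecules at ωB97M-V/def2-TZVP//B3LYP-D3(BJ)/def2-SVP in the gas phase.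

What about the reference state? A dissolved species has a fixed molar concentration as its standard state, where a gas has a fixed pressure. The harmonic treatment then arrives at a barrier of 19.6 kcal/mol in free energy (harmonic, 1 M) above the separated molecules at ωB97M-V/def2-TZVP//B3LYP-D3(BJ)/def2-SVP in the gas phase. The other treatment of the low modes arrives at a barrier of 19.9 kcal/mol in free energy (low modes after Grimme, 1 M) above the separated molecules at ωB97M-V/def2-TZVP//B3LYP-D3(BJ)/def2-SVP in the gas phase.

Does the figure depend on the functional and basis set? On the geometries optimised at B3LYP-D3(BJ)/def2-SVP, the saddle point's and those of the minima on both sides, the barrier in electronic energy above the separated molecules in the gas phase comes to 4.6 kcal/mol at B3LYP-D3(BJ)/def2-SVP, 3.5 kcal/mol at PBE0-D3(BJ)/def2-SVP, 9.6 kcal/mol at ωB97X-D/6-311+G(d,p), 8.4 kcal/mol at ωB97X-D/def2-SVP and 8.8 kcal/mol at ωB97M-V/def2-TZVP.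

What does each change do, set against the geometry's own level? In electronic energy in the gas phase, the change from B3LYP-D3(BJ)/def2-SVP to PBE0-D3(BJ)/def2-SVP//B3LYP-D3(BJ)/def2-SVP lowers the barrier, counted from the separated molecules, by 1.1 kcal/mol. Next, in electronic energy in the gas phase, the change from B3LYP-D3(BJ)/def2-SVP to ωB97X-D/def2-SVP//B3LYP-D3(BJ)/def2-SVP raises the barrier, counted from the separated molecules, by 3.9 kcal/mol. Then, in electronic energy in the gas phase, the change from B3LYP-D3(BJ)/def2-SVP to ωB97X-D/6-311+G(d,p)//B3LYP-D3(BJ)/def2-SVP raises the barrier, counted from the separated molecules, by 5.0 kcal/mol.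

Where does the step lead? The path has a reaction energy in electronic energy between the minima at the two ends of the path at B3LYP-D3(BJ)/def2-SVP in the gas phase that comes to -34.0 kcal/mol. It also has a reaction energy in electronic energy between the minima at the two ends of the path at ωB97M-V/def2-TZVP//B3LYP-D3(BJ)/def2-SVP in the gas phase that comes to -43.2 kcal/mol. The step shows a reaction energy in electronic energy between the separate, relaxed molecules of the two sides at ωB97M-V/def2-TZVP//B3LYP-D3(BJ)/def2-SVP in the gas phase that comes to -50.2 kcal/mol. The blind forecast of -37.0 kcal/mol for the reaction energy in electronic energy between the separate, relaxed molecules of the two sides at ωB97M-V/def2-TZVP//B3LYP-D3(BJ)/def2-SVP in the gas phase came out 13.2 kcal/mol too high.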